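`C[C:4]1(C)[CH:1]=[C:2](C2CC2)[CH:7]=[CH:3][S:5]1`

What barrier, what S5-C4 distance at the saddle point and what position of that saddle point along the path belong to the step `C[C:4]1(C)[CH:1]=[C:2](C2CC2)[CH:7]=[CH:3][S:5]1>>C[C:4](C)=[CH:1]/[C:2](C1CC1)=[CH:7]\[CH:3]=[S:5]`?

The forecaster reasoned that the two methyl groups would make S5-C4 a bond to a tertiary carbon, long and weak in the reactant. It thought that this bond would cleave readily.

The step drawn here, read from left to right, is a six-electron ring opening of a 2H-thiopyran, in which the bond from sulfur to the saturated ring carbon breaks, to an open-chain thiocarbonyl compound with a cis middle double bond.

The reactant is a six-membered ring with one sulfur atom in it. C4 is the saturated ring carbon and carries the two methyl groups, C2 bears the cyclopropyl group, and C1, C7 and C3 each carry one hydrogen. Reading the two drawn structures, S5-C4 breaks, while S5-C3, C4-C1 and C2-C7 each rise to a double bond and C1-C2 and C7-C3 each drop to a single bond. In the product, S5 stands at one end of the chain, doubly bonded to C3, and C4 with its methyl groups stands at the other end.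

The forecaster argued that a carbon-sulfur pi bond would be poor. It expected the exchange of a stable ring with a strong carbon-sulfur single bond for an open chain ending in a thiocarbonyl group to be clearly uphill. From that outcome the forecaster concluded that the transition state would resemble the product. It pictured S5-C4 as well stretched at the saddle point. The bond alternation along the chain should also have shifted by then. The forecaster expected a barrier clearly above the reaction energy but not enormously so. It reasoned that the weak carbon-sulfur bond and the methyl groups on the new double bond at C4 would keep the barrier down.

Now to the calculation. Before any height is named, note that energies are given in electronic energy at ωB97M-V/def2-TZVP//B3LYP-D3(BJ)/def2-SVP in the gas phase and a barrier is counted from the reactant at its lowest located minimum, unless something else is named. How high does the open chain lie above the ring? The calculation places the two ends of the step at a 17.6 kcal/mol reaction energy in electronic energy between the reactant and the product, each at its lowest located minimum at ωB97M-V/def2-TZVP//B3LYP-D3(BJ)/def2-SVP in the gas phase. Does anything stand between those two ends?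

The path has a single stage.

What does a surrounding medium do to the climb? The barrier, counted from the reactant at its lowest located minimum, moves by 0.5 kcal/mol on the way from the gas phase into a conductor-like polarizable continuum model of toluene, at B3LYP-D3(BJ)/def2-SVP, in electronic energy: the two values count as about the same. The barrier, counted from the reactant at its lowest located minimum, moves by 0.6 kcal/mol on the way from the gas phase into the SMD (solvation model based on density) continuum model of toluene, at B3LYP-D3(BJ)/def2-SVP, in electronic energy: the two values count as about the same.

How high is the saddle point itself? Across the methods, one set of structures, the saddle point and the minima on both sides as optimised at B3LYP-D3(BJ)/def2-SVP, gives a barrier in electronic energy above the reactant at its lowest located minimum in the gas phase of 21.2 kcal/mol at B3LYP-D3(BJ)/def2-SVP, 20.3 kcal/mol at B3LYP/6-31G(d), 21.5 kcal/mol at B3LYP-D3(BJ)/def2-TZVP, 27.1 kcal/mol at M06-2X/6-311+G(d,p) and 29.6 kcal/mol at ωB97M-V/def2-TZVP. The blind forecast of 28.0 kcal/mol for the barrier in electronic energy above the reactant at its lowest located minimum at ωB97M-V/def2-TZVP//B3LYP-D3(BJ)/def2-SVP in the gas phase came out 1.6 kcal/mol too low, which counts as a hit.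

How far does the breaking bond stretch on the way up? The optimised structures run from an S5-C4 distance of 1.87 Å at the reactant end of the path to an S5-C4 distance of 2.59 Å at the transition state. On that length, the forecast of 2.45 Å for S5-C4 came out 0.14 Å too short, which counts as a hit.

What remains is the electronic state of the saddle point, and here by bond order is meant the Wiberg bond order in the IAO basis, by charge the IAO charge, at B3LYP-D3(BJ)/def2-SVP. How do the charges on the two atoms of the breaking bond stand? S5 carries 0.16 e on S5 at the reactant end of the path and -0.08 e on S5 at the transition state. C4 carries -0.01 e on C4 at the reactant end of the path and 0.13 e on C4 at the transition state.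

How far have the bonds come? The computed structure has an S5-C4 bond order of 0.30, and S5-C4 has covered 70% of the way to its product bond order. Around the ring the same saddle point has an S5-C3 bond order of 1.52, a C4-C1 bond order of 1.46 and a C2-C7 bond order of 1.37. The two bonds drawn double in the reactant carry a C1-C2 bond order of 1.32 and a C7-C3 bond order of 1.40. As for the position along the path, the blind forecast that the transition state would be late holds: the saddle point is late.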